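The cyanomethyl member is drawn as `FC(F)(F)[C:2]#[N+:1][O-:8].C[C:3](C)=[N:9]CC#N>>C[C:3]1(C)[O:8][N:1]=[C:2](C(F)(F)F)[N:9]1CC#N`, the trifluoromethyl member as `FC(F)(F)[C:2]#[N+:1][O-:8].C[C:3](C)=[N:9]C(F)(F)F>>C[C:3]1(C)[O:8][N:1]=[C:2](C(F)(F)F)[N:9]1C(F)(F)F`. The pair shown is made of two reactions of a single class: from left to right as drawn, a 1,3-dipolar cycloaddition of a nitrile oxide to an imine each time.

In both reactions the left-hand side holds the same nitrile oxide and an imine with the same carbon end. In the nitrile oxide, C2 bears a trifluoromethyl group and is triply bonded to N1, which bears a positive formal charge; N1 in turn is bonded to O8, which bears a negative formal charge. In the imine, C3 bears two methyl groups and is doubly bonded to N9. Each right-hand side is one neutral molecule with a ring of five atoms, in the sequence C3, O8, N1, C2, N9. Two bonds are new there: C2-N9 and O8-C3. The triple bond C2-N1 of the left-hand side is a double bond on the right-hand side, and the double bond N9-C3 drops to a single bond. The two formal charges are gone. The one changed group is the substituent on N9. In the cyanomethyl member it is a methylene carbon that bears a cyano group; in the trifluoromethyl member it is a trifluoromethyl group. On the left-hand side this group stands directly on N9, an atom whose bonds change, next to C3 across the double bond. On the right-hand side it stands on the same atom, now the ring nitrogen between C2 and C3, outside the ring.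

Neither the kind of energy nor the level changes: each number is an electronic reaction energy at B3LYP-D3(BJ)/def2-SVP; for both members the reaction energy is taken between the separate, relaxed molecules of the two sides, right-hand side less left-hand side; lower means more negative or less positive, and a lower member is named only where the two differ by more than 1.0 kcal/mol; in the solvent model no structure is relaxed again: reactants and products stand as optimised in the gas phase. In the gas phase the reaction energy of the cyanomethyl member is -45.4 kcal/mol and that of the trifluoromethyl member -41.6 kcal/mol: a difference of 3.8 kcal/mol, and the cyanomethyl member lies lower. In a conductor-like polarizable continuum model of acetonitrile the cyanomethyl member shows a reaction energy of -46.1 kcal/mol, the trifluoromethyl member one of -39.5 kcal/mol; the two differ by 6.6 kcal/mol, with the cyanomethyl member the lower. The difference, the trifluoromethyl member's reaction energy less the cyanomethyl member's, is what a formal exchange would cost or give: the trifluoromethyl member's reaction forwards together with the cyanomethyl member's backwards. The shifts from the gas phase to the conductor-like model of acetonitrile are -0.7 kcal/mol (the cyanomethyl member) and +2.1 kcal/mol (the trifluoromethyl member); the difference between the two changes by 2.8 kcal/mol, from +3.8 kcal/mol to +6.6 kcal/mol. For this class the count runs over 79 pairs, which draw on 66 reactions: a pair's difference changes by a median of 0.8 kcal/mol, against 0.7 kcal/mol for a reaction energy alone, both as sizes; in eight pairs out of ten the change is 1.4 kcal/mol or less; ranking is possible in the gas phase for 66 pairs: in the conductor-like model of acetonitrile the ranking comes out the same in 65, opposite in none, too close to call in 1; that count includes this pair. Looking ahead to the next pair of this class, the difference in the gas phase is kept as the estimate in the conductor-like model of acetonitrile, with 1.4 kcal/mol either way covering eight cases out of ten; the ranking is kept in 65 of 66 ranked pairs; in this class one reaction energy alone shifts no more than a difference changes: 0.7 kcal/mol against 0.8 kcal/mol in the median; what is measured is the change of medium, not the error of the continuum model. Carried over unchanged, this pair's difference would be off by 2.8 kcal/mol, outside the 1.4 kcal/mol allowed; the cyanomethyl member stays the lower member, in the gas phase and in the conductor-like model of acetonitrile.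

How often such an estimate holds was counted on some computed cases of the class; for further cases it may hold less often.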